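The step reads `[Pd+:1]([c:2]1c(c(c(=O)n(Cc2ccc(F)cc2)c1)NC(=O)C1CCCCCC1)C)(<-[OH:4][B-:3](O)([c:5]1ccc(F)cc1)O)<-[P:6](C(C)(C)C)(C)C(C)(C)C>>[Pd:1](<-[P:6](C(C)(C)C)(C)C(C)(C)C)(<-[OH:4][B:3](O)O)([c:2]1cn(Cc2ccc(cc2)F)c(c(c1C)NC(C1CCCCCC1)=O)=O)[c:5]1ccc(F)cc1`. The origin of both energies and geometries is OrbMol v2, which is a neural network potential. At the far end of the drawing lies a cycloheptane ring, which carries a carbonyl group. The nitrogen of that amide sits on a six-membered pyridone ring. Walking around this ring, the carbon with the amide has the ring carbonyl on one side and a carbon with a methyl group on the other. The ring nitrogen holds a fluorobenzyl group, and the ring carbon C2 is attached to Pd1, which is drawn with a positive charge. Two donor atoms complete the metal's surroundings, P6 and O4. P6 belongs to di-tert-butylmethylphosphine. O4 is a hydroxyl oxygen on B3, which is drawn with a negative charge and also holds two further hydroxyl groups and a fluorophenyl ring. At the start C5 is bound to B3 and already reaches the fourth site on Pd1. What happens here is an aryl transfer from boron to palladium (a transmetalation). C5 leaves B3 for Pd1. In the end form Pd1 holds the pyridone and the fluorophenyl ring as its two aryl groups, together with P6, and O4 belongs to a neutral boric acid with three hydroxyl groups on B3. The drawing leaves several matters open. How are the four atoms on Pd1 arranged at the top of the path? How far has C5 travelled by then, and what happens at B3 and at the donor atoms? What does the passage cost, and where does the step end? At the transition state the four atoms on Pd1 pair off, C5 across from P6 and O4 across from C2. The angle P6-Pd1-C5 is 179° at the saddle point and 175° after the step. Before the step Pd1-C5 is 2.34 Å, at the transition state 2.13 Å, after the step 2.03 Å. Before the step C5-B3 is 1.65 Å, at the transition state 2.00 Å. The potential approximates ωB97M-V/def2-TZVPD. The total of the angles between the oxygens at B3 moves from 329° through 343° at the transition state to 360°. Before the step Pd1-P6 is 2.28 Å, at the transition state 2.35 Å, after the step 2.44 Å. Pd1-O4 is 2.12 Å before the step and 2.16 Å at the transition state. Gas-phase electronic energy is meant, counted from the starting form. The path passes through a saddle point 11.2 kcal/mol above the start. The path was followed from a single initial conformer. The step ends 6.1 kcal/mol below its start. The energy profile carries a return barrier of 17.3 kcal/mol. This is one step of the cycle, from a complex taken as formed.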